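Start with the two partners as drawn, each still whole. One is `CC(=O)[C:8]#[N+:3][O-:7]`: an acetyl group on C8, then C8, N3 and O7 in a row, with a formal positive charge on N3 and a formal negative charge on O7. The other is `FC(F)(F)C(F)(F)[CH:9]=[CH2:1]`, an alkene whose methylene end is C1 and whose inner carbon C9 carries the pentafluoroethyl group. The product is `CC(=O)[C:8]1=[N:3][O:7][C@@H:9](C(F)(F)C(F)(F)F)[CH2:1]1`, a five-membered ring made of C8, N3, O7, C9 and C1.

Reading the drawings side by side gives the list of changes. C8-C1 forms, and O7-C9 forms. The C8-N3 triple bond drops to a double bond. The C1-C9 double bond drops to a single bond. At the transition state the reacting atoms form a ring of five atoms. The oxygen ends up on the carbon that bears the fluorinated chain, and the acetyl-bearing carbon ends up on the methylene end.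

That leaves the questions a chemist wants settled. How many stages does the path have? Where on it does the transition state lie? How high is the climb? How long are the two new bonds at each end of the stretch in which the bonds change?

Two conventions come in here, ahead of any number. For the energies, barriers are counted from the complex of the two partners; unless something else is named they are given in electronic energy, in the gas phase, at B3LYP-D3(BJ)/def2-SVP. For the bonding, bond orders are Wiberg bond orders in the IAO basis.

Look at the two gaps that have to close, C8 to C1 and O7 to C9, at the reactant end. In the calculation, at 1% of the stretch of the path in which the bonds change the electronic energy at B3LYP-D3(BJ)/def2-SVP in the gas phase is 7.7 kcal/mol above the complex of the two partners, with C8-C1 at 2.56 Å (bond order 0.06), O7-C9 at 2.73 Å (0.04).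

Next comes the shape of the route as a whole. The computed profile is plain on this: the path has a single stage. No intermediate has to be looked for between the partners and the ring.

Then the top of the hill. As for its place, the transition state lies at 30% of the stretch of the path in which the bonds change. By the same measure, judged by how far the bond changes have come, the transition state is early. The saddle point stands at a barrier in electronic energy above the complex of the two partners at B3LYP-D3(BJ)/def2-SVP in the gas phase that comes to 11.9 kcal/mol. A single-point energy on the same geometry gives a barrier in electronic energy above the complex of the two partners at ωB97M-V/def2-TZVP//B3LYP-D3(BJ)/def2-SVP in the gas phase that comes to 14.3 kcal/mol.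

How far along is each new bond when it reaches its own midpoint? For the carbon-carbon link, C8-C1 is half changed at 43% of the stretch of the path in which the bonds change. For the oxygen-carbon link, O7-C9 is half changed at 58% of that stretch.

What remains is the product end, where the same two distances and the energy are the things to read. There, at 100% of the stretch of the path in which the bonds change the electronic energy at B3LYP-D3(BJ)/def2-SVP in the gas phase is 30.2 kcal/mol below the complex of the two partners, with C8-C1 at 1.52 Å (bond order 0.98), O7-C9 at 1.61 Å (0.84).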